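`FC(F)(F)[C:6]1=[C:9](c2ccccc2)[CH2:2][C:8](=[O:1])[CH2:3]1>>[O+:1]#[C-:8].FC(F)(F)[C:6]([C:9](c1ccccc1)=[CH2:2])=[CH2:3]`

`c1ccc([C:9]2=[C:6](c3ncco3)[CH2:3][C:8](=[O:1])[CH2:2]2)cc1>>[O+:1]#[C-:8].c1ccc([C:9](=[CH2:2])[C:6](c2ncco2)=[CH2:3])cc1`

The two reactions drawn here belong to one class: read from left to right, each is a cheletropic loss of carbon monoxide from a cyclic ketone to a diene.

What stays the same in both: the ring skeleton, the phenyl group and the atom labels. Each starting molecule is a five-membered cyclic ketone. The ring runs C8, C2, C9, C6, C3 and back to C8. C8 is the carbonyl carbon, double-bonded to O1, and the methylene carbons C2 and C3 flank it. C9-C6 is the ring double bond, and C9 carries the phenyl group.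

Bond changes, the same for both members: C2-C8 breaks and C3-C8 breaks, so C8 leaves the ring with O1 still attached. C8-O1 rises to a triple bond. C2-C9 rises to a double bond. C6-C3 rises to a double bond. C9-C6 drops to a single bond.

The one change is the group on C6. In the trifluoromethyl member it is a carbon bearing three fluorines. In the oxazol-2-yl member it is a five-membered ring holding one oxygen and one nitrogen, bonded to C6 through the ring carbon between those two atoms. C6 is bonded to C3, so the group sits next to an atom that loses a bond, and C8 is two bonds away from C6. C6 keeps the same three neighbours: its bonds to C9 and C3 trade single for double.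

Each reaction gives carbon monoxide, from C8 and O1, and an open-chain diene running C2, C9, C6, C3, with methylene ends at C2 and C3, phenyl on C9 and the member's group on C6.

The kind of energy and the medium stay the same throughout: electronic energy, in the gas phase; gaps of 1.0 kcal/mol or less are left uncalled; the zero of both barriers is the reactant at its lowest located minimum; both levels are asked on one set of geometries, optimised at B3LYP-D3(BJ)/def2-SVP.

At B3LYP-D3(BJ)/def2-SVP the calculation gives 55.6 kcal/mol for the trifluoromethyl member and 56.8 kcal/mol for the oxazol-2-yl member; the trifluoromethyl member's is the lower by 1.2 kcal/mol.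

At B3LYP-D3(BJ)/def2-TZVP one finds a barrier of 52.0 kcal/mol for the trifluoromethyl member and of 52.9 kcal/mol for the oxazol-2-yl member; with 0.9 kcal/mol between the two, the barriers are too close to call.

From B3LYP-D3(BJ)/def2-SVP to B3LYP-D3(BJ)/def2-TZVP the trifluoromethyl member's barrier moves by -3.6 kcal/mol and the oxazol-2-yl member's by -3.9 kcal/mol; the gap between the two, counted as the oxazol-2-yl member's barrier less the trifluoromethyl member's, changes from +1.2 kcal/mol to +0.9 kcal/mol, by 0.3 kcal/mol.

For the 320 pairs counted in this class, which 264 reactions make up, 3.4 kcal/mol is the median size of a barrier's move and 0.2 kcal/mol that of a gap's; eight of ten gaps move by 0.5 kcal/mol or less; counted over the 131 pairs whose gap is called at B3LYP-D3(BJ)/def2-SVP: the same order at B3LYP-D3(BJ)/def2-TZVP in 107, the other order in none, too close to call in 24; this pair is among those counted.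

When a further pair of the class is taken up, what the gap is at B3LYP-D3(BJ)/def2-SVP serves as the estimate at B3LYP-D3(BJ)/def2-TZVP, and 0.5 kcal/mol is what eight of ten keep within; the barriers themselves move at least twice as far: 3.4 kcal/mol in the median against 0.2 kcal/mol; how true either level is lies outside these numbers.

For this pair the gap's move is 0.3 kcal/mol: within the 0.5 kcal/mol of eight in ten; and the order that is called at B3LYP-D3(BJ)/def2-SVP cannot be called at B3LYP-D3(BJ)/def2-TZVP.

How often such an estimate holds was counted on some computed cases of the class; for further cases it may hold less often.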